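Read from the left of `C/[C:5](=[N:9]\C1CC1)[N-:7][N+:6]#[C:4]c1ccccc1Cl>>C[c:5]1[n:9](C2CC2)[c:4](-c2ccccc2Cl)[n:6][n:7]1`, the reactant carries a methyl group on C5 and a cyclopropyl group on N9, and a double bond joins these two atoms as drawn. C4, at the other end of the chain, bears a phenyl ring with chlorine on the carbon next to the point of attachment, and a triple bond joins it to N6. N6 carries the formal positive charge, and its neighbour N7 carries the formal negative charge. N7 links N6 to C5, which makes a chain of five atoms running C4, N6, N7, C5, N9.

As drawn, from left to right, this step is a ring closure of an N-imidoyl nitrile imine to a 4H-1,2,4-triazole.

One bond forms as drawn: C4-N9, which joins the two ends of the chain. The product as drawn holds a five-membered ring. In a drawing with localised bonds, C4-N6 drops to a double bond, C5-N9 drops to a single bond and N7-C5 rises to a double bond.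

How high is the barrier to this closure, and what is the reaction energy? How far do those two numbers differ from one level to another? The saddle point and the minima on both sides were optimised at B3LYP-D3(BJ)/def2-SVP in gas phase. Two other levels, M06-2X/6-311+G(d,p) and ωB97X-D/def2-SVP, are single points on those geometries. Unless the sentence names something else, read every energy as electronic energy at B3LYP-D3(BJ)/def2-SVP in the gas phase and every barrier as measured from the reactant at its lowest located minimum.

For the closure of C4-N9, the calculation gives a barrier that comes to 5.9 kcal/mol above the reactant at its lowest located minimum, in electronic energy at B3LYP-D3(BJ)/def2-SVP in the gas phase. The step as a whole comes out with a reaction energy of -53.1 kcal/mol between the reactant and the product, each at its lowest located minimum, in electronic energy at B3LYP-D3(BJ)/def2-SVP in the gas phase.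

What follows speaks to this one saddle point alone, and it leaves open which level is right. The first single point yields a barrier that comes to 6.8 kcal/mol above the reactant at its lowest located minimum, in electronic energy at M06-2X/6-311+G(d,p)//B3LYP-D3(BJ)/def2-SVP in the gas phase. In electronic energy in the gas phase, the change from B3LYP-D3(BJ)/def2-SVP to M06-2X/6-311+G(d,p)//B3LYP-D3(BJ)/def2-SVP moves the barrier, counted from the reactant at its lowest located minimum, by 0.9 kcal/mol: the two values count as about the same. For the whole step, the same single point returns a reaction energy of -60.3 kcal/mol between the reactant and the product, each at its lowest located minimum, in electronic energy at M06-2X/6-311+G(d,p)//B3LYP-D3(BJ)/def2-SVP in the gas phase.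

The remaining single point yields a barrier that comes to 6.0 kcal/mol above the reactant at its lowest located minimum, in electronic energy at ωB97X-D/def2-SVP//B3LYP-D3(BJ)/def2-SVP in the gas phase. In electronic energy in the gas phase, the change from B3LYP-D3(BJ)/def2-SVP to ωB97X-D/def2-SVP//B3LYP-D3(BJ)/def2-SVP moves the barrier, counted from the reactant at its lowest located minimum, by 0.1 kcal/mol: the two values count as about the same. The whole step here carries a reaction energy of -62.1 kcal/mol between the reactant and the product, each at its lowest located minimum, in electronic energy at ωB97X-D/def2-SVP//B3LYP-D3(BJ)/def2-SVP in the gas phase.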